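Start with what the drawing of `[H]/[N:4]=[CH:9]/[CH:8](C)[CH2:2][CH:1](O)O` tells. C1 carries two hydroxyl groups and the hydrogen H1, and it is bonded to the methylene carbon C2. C2 is attached to C8, which bears a methyl group. C8 in turn is joined to C9, the carbon of the imine, and C9 is double-bonded to N4, which has one hydrogen of its own.

The products are `O[C:1](O)=[CH2:2]` and `C/[CH:8]=[CH:9]\[NH2:4]`, so the chain is cut into two pieces. N4-H1 forms and H1-C1 breaks, which moves the hydrogen from the carbon with the two hydroxyl groups over to the imine nitrogen. C8-C2 breaks, and this is the cut that separates the fragments. C1-C2 rises to a double bond in the piece that keeps both hydroxyl groups. C9-C8 rises to a double bond, and N4-C9 drops to a single bond, leaving an amino group on an alkene carbon. At the saddle point the reacting atoms N4, C9, C8, C2, C1 and H1 form a ring of six atoms.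

The saddle point and the minima on both sides of it were optimised at B3LYP-D3(BJ)/def2-SVP, and every other level was then applied to those same structures. For somebody who only wants to know what a quoted barrier is worth, three questions are open. How high is the climb for this fragmentation? What do the other levels make of it? How many kilocalories separate their answers from that of the level that found the geometry?

A word on bookkeeping comes before any energy: barriers are counted from the minimum at the reactant end of the path; unless something else is named they are given in electronic energy, in the gas phase, at B3LYP-D3(BJ)/def2-SVP.

For the climb out of the reactant minimum, the barrier in electronic energy above the minimum at the reactant end of the path in the gas phase, always with the saddle point and the minima on both sides as optimised at B3LYP-D3(BJ)/def2-SVP, comes to 57.3 kcal/mol at B3LYP-D3(BJ)/def2-SVP, 58.6 kcal/mol at B3LYP/def2-SVP, 64.1 kcal/mol at M06-2X/def2-TZVP and 65.7 kcal/mol at ωB97M-V/def2-TZVP.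

The energy change from one end of the path to the other is a separate matter. The geometry's own level returns a 17.7 kcal/mol reaction energy in electronic energy between the minima at the two ends of the path at B3LYP-D3(BJ)/def2-SVP in the gas phase. Leaving out the dispersion term yields a 16.0 kcal/mol reaction energy in electronic energy between the minima at the two ends of the path at B3LYP/def2-SVP//B3LYP-D3(BJ)/def2-SVP in the gas phase. Next stands a 19.1 kcal/mol reaction energy in electronic energy between the minima at the two ends of the path at M06-2X/def2-TZVP//B3LYP-D3(BJ)/def2-SVP in the gas phase. The fourth level has a 20.4 kcal/mol reaction energy in electronic energy between the minima at the two ends of the path at ωB97M-V/def2-TZVP//B3LYP-D3(BJ)/def2-SVP in the gas phase.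

Now the differences in the barrier, taken in the same order of levels. As for the dispersion term, at B3LYP-D3(BJ)/def2-SVP, in electronic energy, the D3(BJ) dispersion term lowers the barrier, counted from the minimum at the reactant end of the path, by 1.3 kcal/mol. Turning to the next level, set against B3LYP-D3(BJ)/def2-SVP, M06-2X/def2-TZVP//B3LYP-D3(BJ)/def2-SVP raises the barrier, counted from the minimum at the reactant end of the path, by 6.8 kcal/mol, both in electronic energy in the gas phase. For the remaining level, set against B3LYP-D3(BJ)/def2-SVP, ωB97M-V/def2-TZVP//B3LYP-D3(BJ)/def2-SVP raises the barrier, counted from the minimum at the reactant end of the path, by 8.4 kcal/mol, both in electronic energy in the gas phase.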